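Study notes on one step, written for later.

Drawn structures first: `c1nn([CH2:7][C:2]2CSc3ccc(cc3[C:3]=2Cl)Cl)cn1.c12c(cccc1)C([N:8](C2=O)[O:9])=O>>n1cn(nc1)[CH:7][C:2]1CSc2c(cc(cc2)Cl)[C:3]=1Cl.c12c(cccc2)C(=O)[N:8]([OH:9])C1=O`. In the substrate, C7 is a methylene carbon bound to C2 and to a nitrogen of the triazole ring. C2 is double-bonded to C3, and C3 bears a chlorine. The C3-C2 double bond is drawn on both sides. In the phthalimide oxyl, O9 sits on N8 and is drawn as the radical centre. On the right, the former H7 sits on O9, and C7 has become the radical centre, with one hydrogen remaining. So C7-H7 breaks and H7-O9 forms.

As drawn, the step is a hydrogen atom transfer to the phthalimide N-oxyl radical.

The forecaster had the drawings, the changing bonds, the method and the questions, but no number. The forecaster reasoned that the new carbon radical would spread over C7, C2 and C3 and on into the fused aryl ring. It reasoned that the C7-H7 bond would be weaker than the H7-O9 bond formed, so the step should be mildly exothermic. The forecaster thought the triazole ring was electron-poor, and it argued that this would limit both radical stabilisation and polar help to the oxyl radical. It assumed the allylic delocalisation would be only partly developed at the transition state because the methylene would have to rotate for overlap. It thought the barrier would gain from neither pre-association nor a zero-point lowering. From these points the forecaster inferred one barrier figure.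

For the geometry, the forecaster expected a nearly linear transfer. It expected H7 to sit somewhat nearer O9 in absolute distance, since an oxygen-hydrogen bond would be intrinsically shorter. It reasoned that mild exothermicity would make the transition state slightly early, and it expected C7-H7 to be stretched beyond its normal length. The forecaster guessed one length for each of these two bonds.

Now the calculation. For the numbers, the scale is gas-phase electronic energy, from the two partners' complex. The origin of the energies and structures is a neural network potential named OrbMol v2. The potential imitates ωB97M-V with def2-TZVPD. A small network taught on like steps at the potential's target DFT level adjusted the electronic energies and left the geometries unchanged.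

For this transfer the calculation yields a 23.1 kcal/mol barrier. The blind guess of 12.0 kcal/mol for the barrier lay 11.1 kcal/mol too low. Only one starting conformer and arrangement of the partners was followed.

Next comes an energy of reaction of -4.6 kcal/mol, from the first minimum to the last, where the products lie together as one complex.

Now the geometry, beginning with the bonds around the transfer. The carbon-carbon link next to the moving hydrogen shows C2-C7 at 1.51 Å at the reactant end of the path, C2-C7 at 1.45 Å in the transition state and C2-C7 at 1.36 Å at the end of the path. The ring bond between C2 and C3 gives C3-C2 measuring 1.33 Å at the start of the path, C3-C2 at 1.36 Å at the saddle point and C3-C2 at 1.42 Å at the end of the path. On the oxyl side, the nitrogen-oxygen bond has an N8-O9 length of 1.25 Å at the reactant end of the path, N8-O9 at 1.31 Å at the saddle and N8-O9 at 1.36 Å at the path's end.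

Then the two bonds at the centre of the step. The carbon side of the transfer has a C7-H7 distance of 1.09 Å at the path's reactant end and C7-H7 at 1.31 Å at the transition state. The guess of 1.29 Å for C7-H7 proved 0.02 Å too short.

The oxygen side has an H7-O9 distance of 0.99 Å in the path's last minimum and H7-O9 at 1.25 Å at the transition state. The guess of 1.22 Å for H7-O9 ended up 0.03 Å too short. The electronic energies contain no zero-point energy, and a hydrogen moves in this step. Not drawn is a hydrogen bond at the end, from the former H7 to a ring nitrogen (two bonds from C7).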